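Start with what sits where in `CCC[C:9]1=[CH:3][CH2:5][C:8](=O)[O:1][CH2:2]1`. The ring has six atoms and holds the ester group. C9 carries the propyl chain and the ring double bond to C3. C8 is the carbonyl carbon, tied to O1 on one side and to C5 on the other. C2 is a methylene between O1 and C9, and C5 is a methylene between C8 and C3. So each methylene links one end of the double bond to the ester group.

Where it ends up: `CCC[C:9]([CH:3]=[CH2:5])=[CH2:2]` and `O=[C:8]=[O:1]`. C5-C8 and C2-O1 break. C3-C9 drops to a single bond, C5-C3 and C9-C2 each rise to a double bond, and O1-C8 rises to a double bond. The propyl chain stands outside the list of changing bonds.

Now what the structures alone suggested to the forecaster. The forecaster reasoned that no charge or radical would have to develop in full, and it concluded that a single concerted transition state should carry the whole change. The forecaster argued that C2-O1 should stretch with help from the oxygen taking up electron density. It reasoned that C2 would also be joining an allylic system with C9 and C3, which should ease positive character at C2. The forecaster thought that C5-C8 would lag, since the carbonyl fragment would have to reorganise toward a linear arrangement. That should put the change in the carbon-oxygen bond earlier along the path. The forecaster judged that a conjugated diene and carbon dioxide on the product side should leave the overall electronic change near thermoneutral or slightly endothermic. That would place the transition state near the middle of the path. The forecaster reasoned that breaking two ring bonds at once should be a demanding step with no strong driving force to help. It guessed the barrier from that reasoning alone.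

Now the path itself, from the reactant end onward. Conventions for these notes: the level is B3LYP-D3(BJ)/def2-SVP in the gas phase and the energies are given in electronic energy, unless something else is named; a barrier is counted from the minimum at the reactant end of the path. Likewise, the bond orders are of Wiberg's kind, in the IAO basis.

On the climb the two ring bonds are the thing to watch: 25% into the stretch of the path in which the bonds change, the electronic energy at B3LYP-D3(BJ)/def2-SVP in the gas phase stands at 29.0 kcal/mol above the minimum at the reactant end of the path; C5-C8 is 1.57 Å long (bond order 0.89), C2-O1 is 1.90 Å long (0.67).

Where does the transition state lie? The transition state comes at 52% of the stretch of the path in which the bonds change. The blind forecast that the transition state would be central holds: judged by how far the bond changes have come, the transition state is central.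

How high is that saddle? The calculation gives a 40.1 kcal/mol barrier in electronic energy above the minimum at the reactant end of the path at B3LYP-D3(BJ)/def2-SVP in the gas phase. Beside it stands a 45.6 kcal/mol barrier in electronic energy above the minimum at the reactant end of the path at ωB97M-V/def2-TZVP//B3LYP-D3(BJ)/def2-SVP in the gas phase. For the height, the blind forecast of 40.0 kcal/mol for the barrier in electronic energy above the minimum at the reactant end of the path at B3LYP-D3(BJ)/def2-SVP in the gas phase came out 0.1 kcal/mol too low, which counts as a hit.

Do the two ring bonds go together or one after the other? The carbon-oxygen bond comes in here: C2-O1 is half changed at 41% of the stretch of the path in which the bonds change. For the carbon-carbon bond, C5-C8 is half changed at 59% of that stretch. On the sequence, the blind forecast that C2-O1 would change before C5-C8 along the path holds: along the path C2-O1 changes before C5-C8.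

Past the saddle, on the way to the diene and carbon dioxide, the same two ring bonds deserve another look: 96% into the stretch of the path in which the bonds change, the electronic energy at B3LYP-D3(BJ)/def2-SVP in the gas phase stands at 19.6 kcal/mol above the minimum at the reactant end of the path; C5-C8 is 2.33 Å long (bond order 0.09), C2-O1 is 2.46 Å long (0.03).

Then the shape of the whole path: the blind forecast that the path would run in one stage holds: the path has a single stage.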